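In `COC(=O)c1ccc([S@:9](=O)[O:1][CH2:8][C:4]#[CH:5])cc1>>COC(=O)c1ccc([S@@:9](=O)([CH:5]=[C:4]=[CH2:8])=[O:1])cc1`, the bond C5-S9 has to be made and the bond C8-O1 has to be broken.

As drawn, from left to right, this step is a [2,3] rearrangement of a propargyl sulfinate to an allenyl sulfone.

What is the reactant? It is the sulfinate. S9 is bound to a benzene ring, to a doubly bonded oxygen and to O1. O1 carries the propargyl chain, in which C8 is a methylene carbon, C4 and C5 are joined by a triple bond, and C5 is the terminal carbon with one hydrogen.

What is the product? It is the sulfone. S9 carries the benzene ring, two doubly bonded oxygens, one of them O1, and C5. The chain is an allene: C5 bears one hydrogen, C4 bears none, and C8 is a terminal methylene.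

What stands on the benzene ring? A methyl ester group sits para to the sulfur atom.

Which end of the chain takes the sulfur? The new bond lands on C5, the alkyne terminus, and not on C8, the carbon that O1 leaves.

What becomes of the bonds between? C4-C8 rises to a double bond. O1-S9 rises to a double bond. C5-C4, a triple bond in the reactant, is a double bond in the product.

What shape do the reacting atoms take at the saddle point? There they form a ring of five atoms.

One level serves throughout, B3LYP-D3(BJ)/def2-SVP, and the energies are electronic; as its zero a barrier has the reactant at its lowest located minimum; the geometries are those optimised in the gas phase, and a solvent model enters by single-point energies on them.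

For this step a barrier of 32.4 kcal/mol in the gas phase stands beside one of 30.8 kcal/mol in a conductor-like polarizable continuum model of acetonitrile; that makes a shift of -1.6 kcal/mol.

Across the 79 steps counted in this class, the median of the shifts is -1.9 kcal/mol, and -3.1 kcal/mol to -1.3 kcal/mol is the span of eight in ten; this step is one of the counted; it lies within that span.

Where a further step of this class comes in, its barrier in the gas phase less 1.9 kcal/mol stands for the one in the conductor-like model of acetonitrile, the margin being 1.2 kcal/mol, the span's greatest distance from the median; the margin tells how well the one medium's barrier can stand in for the other's, nothing on the continuum model's accuracy; more than half of the median shift is margin here (1.2 kcal/mol of 1.9 kcal/mol): the direction carries to a further step, the size much less so.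

For the step at hand, 32.4 kcal/mol less 1.9 kcal/mol gives 30.5 kcal/mol; the barrier computed in the conductor-like model of acetonitrile is 30.8 kcal/mol, a distance of 0.3 kcal/mol, inside the margin; the barrier in the gas phase, left as it is, lies 1.6 kcal/mol from the value computed in the conductor-like model of acetonitrile.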